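Take this step, and read it from the drawing: `CC12C[O:2][CH:8](C1)[CH2:7]2>>CC1([CH3:7])C[O+:2]=[C-:8]C1`. What sits on and next to the reacting atoms? C8 carries H8, O2, C7 and a ring methylene group. C7 is itself a methylene group, bonded to C8 and to the quaternary carbon that bears the methyl group. O2 is an ether oxygen, bonded to C8 and to another methylene group, which leads back to that same quaternary carbon. Its class: steps of two public data sets, computed anew, in which bonds between the same elements form, break and change their order in the same pattern.

So what is the reactant? You have a bicyclic ether with two bridgehead carbons, C8 and the quaternary carbon. Three bridges join them: C7, a ring methylene group, and a methylene group paired with O2. Now count the rings as drawn: you find a four-membered ring of carbon atoms and two five-membered rings, each holding one oxygen.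

Which bonds change? H8 moves from C8 to C7: the C8-H8 bond breaks and the C7-H8 bond forms. The C8-C7 bond breaks in the same step, and C8-O2 rises to a double bond. At the saddle point a ring of three atoms joins C7, C8 and H8, and C8-O2 lies outside it.

What is new in the product? C7 is now a methyl group, so the quaternary carbon bears two methyl groups. The four-membered ring is gone, and one five-membered ring remains. O2 and C8 both stand in that ring. O2 bears a positive formal charge. C8 bears a negative formal charge and no hydrogen, and its other neighbour is a methylene group.

On geometries from B3LYP-D3(BJ)/def2-SVP throughout: electronic energies in the gas phase, with barriers from the minimum at the reactant end of the path. The barrier of this step: 71.6 kcal/mol at M06-2X/def2-TZVP; 70.9 kcal/mol at ωB97M-V/def2-TZVP; the move, -0.7 kcal/mol. The class's own record, 223 steps computed alike: a median move of -0.8 kcal/mol, eight of ten from -2.2 kcal/mol to -0.2 kcal/mol: this step lies inside that span. In eight of ten or more of these steps the class's median, added to the barrier at M06-2X/def2-TZVP, gave the barrier at ωB97M-V/def2-TZVP to within 1.4 kcal/mol: on a next step of the class computed alike allow for that much. On this step itself 71.6 kcal/mol with the median added gives 70.8 kcal/mol, 0.1 kcal/mol from the 70.9 kcal/mol at ωB97M-V/def2-TZVP: within that allowance; with nothing added the two barriers lie 0.7 kcal/mol apart; this step is one of the 223 steps counted.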